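The reaction `C[C:5](=[O:7])/[CH:9]=[C:4](/c1ccco1)[CH3:6]>>C/[C:5]([OH:7])=[CH:9]/[C:4](c1ccco1)=[CH2:6]` starts from a molecule in which the alkene carbon C4 bears a furan ring and the methyl carbon C6, while the other alkene carbon, C9, bears one hydrogen and joins C4 to the carbonyl carbon C5. As drawn, from left to right, this step is a [1,5] sigmatropic shift of hydrogen from a methyl group, cis to the carbonyl group, to the oxygen of an enone or enal, giving a dienol. C5 carries O7 and a second methyl group. The furan ring is joined to C4 through the ring carbon next to its oxygen. C6 holds three hydrogens, and H6 is the one that changes partner. The H6-C6 bond breaks and the H6-O7 bond forms. C6-C4 rises to a double bond, C9-C5 rises to a double bond, C4-C9 drops to a single bond, and C5-O7 drops to a single bond. In the product, O7 is a hydroxyl oxygen on C5, C6 is a methylene end with two hydrogens, and the single bond C4-C9 lies between the carbon-carbon double bonds C6-C4 and C9-C5. Measured from the reactant at its lowest located minimum, the two barriers share one level, B3LYP-D3(BJ)/def2-SVP in the gas phase, which also gave geometries and harmonic frequencies; in this class one molecule passes through the saddle point. At absolute zero the vibrations still hold energy, the zero-point energy; its change up to the saddle point corrects the electronic barrier. This step shows 27.7 kcal/mol as electronic barrier and 24.9 kcal/mol with zero-point energy, hence a correction of -2.8 kcal/mol. 225 steps of the class are counted: their median correction is -2.6 kcal/mol, and four of five run from -2.8 kcal/mol to -2.5 kcal/mol; this step's correction lies at the lower end of that range. Taking 2.6 kcal/mol off the electronic barrier of each of these steps gave the one with zero-point energy to within 0.2 kcal/mol in at least four cases in five: the margin to keep. What the median correction gives here, 25.1 kcal/mol, misses the computed 24.9 kcal/mol by 0.2 kcal/mol: inside the margin.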